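`[H]/N=[CH:4]/[N:12]=[O:10]>>[NH+]#[C:4][NH:12][O-:10]` is the first reaction and `[H]/[N:9]=[C:6](/N)[C:7](C)(N)[OH:5]>>C[C:7]1(N)[NH:9][C:6]1(N)[OH:5]` is the second reaction. How far apart do the barriers of the hydrogen shift in the nitroso imine and of the hydroxyl shift with ring closure in the amidine lie, in electronic energy and in free energy, and whose is the higher?

Nothing is taken on trust here; every claim about an atom is checked against the drawing. Start with the first reaction. Its reactant, `[H]/N=[CH:4]/[N:12]=[O:10]`, is a chain of four heavy atoms: an imine nitrogen that carries one hydrogen, the carbon C4, the nitrogen N12 and the oxygen O10. C4 is double-bonded to the imine nitrogen, carries the hydrogen H4, and is single-bonded to N12. N12 and O10 make up a nitroso group, drawn with a double bond between them. The bonds to hydrogen are one on the imine nitrogen and one on C4, two by my count. No atom bears a formal charge.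

Now the product, `[NH+]#[C:4][NH:12][O-:10]`. The former H4 stands on N12. That move is two changes: C4-H4 breaks and N12-H4 forms. N12-O10 drops to a single bond, and O10 is drawn with a negative charge. At the other end the imine nitrogen keeps its hydrogen, is drawn triple-bonded to C4 and bears the positive charge. C4 and N12 are joined by a single bond on both sides of the arrow. New at the end are a hydrogen on N12, a carbon-nitrogen triple bond, and a pair of opposite formal charges at the two ends of the chain. At the saddle point three of the four named atoms, C4, H4 and N12, form a ring, and O10 stands outside it.

The second reaction starts from `[H]/[N:9]=[C:6](/N)[C:7](C)(N)[OH:5]`. C6 is an amidine carbon: double-bonded to N9, which carries one hydrogen, single-bonded to an amino group, and single-bonded to C7. C7 is a carbon with four different partners: C6, a methyl group, an amino group and the hydroxyl oxygen O5. The bonds to hydrogen are one on N9, two on each amino group, three in the methyl group and one on O5, nine by my count. Again no atom bears a formal charge.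

In the product, `C[C:7]1(N)[NH:9][C:6]1(N)[OH:5]`, the hydroxyl group has moved to the neighbouring carbon: C7-O5 breaks and C6-O5 forms. N9 takes the place that O5 left: C7-N9 forms, and C6-N9 drops to a single bond. The product holds a ring of three atoms, two carbons and one nitrogen. C6 carries an amino group and the hydroxyl group, C7 the methyl group and the other amino group, N9 its hydrogen. Every one of the nine bonds to hydrogen is drawn between the same two atoms on both sides of the arrow. At the saddle point the reacting atoms C6, C7, O5 and N9 form a ring of four atoms.

Set the drawings side by side. Each is a rearrangement inside one molecule in which a group migrates between neighbouring atoms, and each turns a drawn double bond into a single bond. The migrating group is a bare hydrogen in one case and a hydroxyl group in the other. One product is an open chain with separated charges, the other a neutral ring. One molecule has four heavy atoms, the other seven. What the two reactants share is the imine nitrogen with its hydrogen. Read off the two lists of changing bonds, in the first reaction a hydrogen is among the atoms whose bonds form or break, in the second reaction none is; both start from one molecule and end as one.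

All barriers here stand at ωB97M-V/def2-TZVP on geometries from B3LYP-D3(BJ)/def2-SVP in the gas phase; each barrier is counted from the minimum at the reactant end of the path. A frequency calculation at B3LYP-D3(BJ)/def2-SVP gives the zero-point and thermal terms; the temperature is 298.15 K. For the first reaction, in kcal/mol: 56.6 in electronic energy, 52.5 with zero-point energy, 52.5 as an enthalpy, 52.8 as a free energy (harmonic, 1 atm), 52.8 as a free energy (low modes after Grimme, 1 M). The second reaction's barrier in kcal/mol: electronic energy 57.0; with zero-point energy 54.5; enthalpy 54.6; free energy (harmonic, 1 atm) 54.5; free energy (low modes after Grimme, 1 M) 54.4. From 1 atm to 1 M neither free-energy barrier moves: in each reaction one species becomes one saddle point. What is left of the last step once the standard state is set aside, 0.0 in the first reaction and -0.1 kcal/mol in the second, is the low modes' treatment after Grimme.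

For the hydrogen shift and the hydroxyl shift set side by side, the two barriers, within 1.0 kcal/mol of each other in electronic energy, lie 1.6 kcal/mol apart in free energy (low modes after Grimme, 1 M), the second reaction's the higher. The shift of H4 from C4 to N12 has relatives among the computed reactions: the first reaction's zero-point step, -4.1 kcal/mol, lies between the first and the last tenth of the 624 reactions from one molecule, where a hydrogen goes from carbon to nitrogen: median -3.9, first and last tenth -4.9 and -3.1 kcal/mol. Ring closure through the four atoms C6, C7, O5 and N9 has relatives too: the second reaction's zero-point step, -2.5 kcal/mol, lies between the first and the last tenth of the 2,894 reactions from one molecule with no hydrogen among the atoms whose bonds form or break, whose changing bonds close a ring of four: median -1.9, first and last tenth -3.3 and -0.8 kcal/mol. Back to the pair itself, the nitroso imine beside the amidine: adding zero-point energy moves the first reaction's barrier by -4.1 and the second reaction's by -2.5 kcal/mol: the first reaction's step is the lower by 1.6 kcal/mol. Where C4-H4 breaks, the count of hydrogen stretches is worth taking: the first reaction has two modes above 2,500 cm-1 in the reactant and one at the saddle point; the second has nine and nine; in both the first count equals the number of bonds to hydrogen atoms. Sorting the hydrogen stretches from everything else, the calculation finds that the modes above 2,500 cm-1 move the first reaction's barrier by -4.2 and the second's by -0.6 kcal/mol: the first reaction's part is the lower by 3.6 kcal/mol; all other modes together move the first's by +0.1 and the second's by -1.9 kcal/mol. Pairs built like the present one, a hydrogen shift beside a rearrangement of heavy atoms, have been counted: as in 79 of 100 pairs of this kind, the reaction with a hydrogen among the atoms whose bonds form or break has the lower zero-point step. The modes above 2,500 cm-1 are the stretches of the bonds to hydrogen; in the first reaction the hydrogen whose bond breaks has no such stretch at the saddle point, and that stretch's zero-point energy comes off the barrier.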